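Two bonds have to be made in `CC[C:9]#[N+:5][N-:2]c1ccccc1.N#C[C:4]#[CH:7]>>CC[c:9]1[n:5][n:2](-c2ccccc2)[c:4](C#N)[cH:7]1`: C9-C7 and N2-C4. No bond has to be broken outright, but check the drawing all the same: C9-N5 is a triple bond on the left and a ring bond on the right, and the same is true of C7-C4.

As drawn, from left to right, this step is a 1,3-dipolar cycloaddition of a nitrile imine to an alkyne.

Now the structures, atom by atom, with nothing taken on trust. In `CC[C:9]#[N+:5][N-:2]c1ccccc1`, C9 carries the ethyl group and N2 carries the phenyl group; N5 has the formal plus charge and N2 the formal minus charge. In `N#C[C:4]#[CH:7]`, C4 carries the cyano group and C7 carries the hydrogen. The pairing comes from the drawing alone: C9 is joined to C7, and N2 is joined to C4. That places the cyano group on the ring carbon next to the nitrogen that bears the phenyl group. The ring of `CCc1cc(C#N)n(-c2ccccc2)n1` has five members: the three chain atoms of the nitrile imine and the two carbons of the alkyne.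

Distances and energies have to come from the calculation. The level is B3LYP-D3(BJ)/def2-SVP in the gas phase, the energies are given in electronic energy and a barrier is counted from the complex of the two partners, unless something else is named. By bond order is meant the Wiberg bond order in the IAO basis.

What separates C9 from C7, and N2 from C4, near the start of the stretch? At 2% of the stretch of the path in which the bonds change, the electronic energy at B3LYP-D3(BJ)/def2-SVP in the gas phase is 3.2 kcal/mol above the complex of the two partners, with C9-C7 at 2.50 Å (bond order 0.12), N2-C4 at 2.79 Å (0.06).

Where does the transition state lie? At the transition state the two forming bonds stand, on average, at 12% of their change in bond order; under 40% counts as early and over 60% as late, so it is early; the per cent of the stretch measures something else, the place on the way.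

And how high is the barrier? The calculation gives a 4.0 kcal/mol barrier at B3LYP-D3(BJ)/def2-SVP in the gas phase, in electronic energy, above the complex of the two partners. Beside it stands a 7.0 kcal/mol barrier at ωB97M-V/def2-TZVP//B3LYP-D3(BJ)/def2-SVP in the gas phase, in electronic energy, above the complex of the two partners.

Height is one thing and timing another. Do C9-C7 and N2-C4 change together, or one after the other? Along the path N2-C4 lags behind C9-C7. Along the path the bonds change in one stage.

Where, then, does each bond reach the midpoint of its change? C9-C7 reaches half of its change at 36% of the stretch of the path in which the bonds change, and N2-C4 reaches half of its change at 67% of that stretch.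

Back to the atoms themselves, C9 and N2 with their new neighbours. How close do C9 and C7 stand, and N2 and C4, at the middle of the stretch? At 50% of the stretch of the path in which the bonds change, the electronic energy at B3LYP-D3(BJ)/def2-SVP in the gas phase is 19.6 kcal/mol below the complex of the two partners, with C9-C7 at 1.62 Å (bond order 0.93), N2-C4 at 2.35 Å (0.39). The point at 50% of that stretch is not the path's end: its energy stands 80.8 kcal/mol above the minimum at the product end of the path. The step as drawn carries a reaction energy of -100.4 kcal/mol at B3LYP-D3(BJ)/def2-SVP in the gas phase, in electronic energy, between the minima at the two ends of the path.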